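`C1CC1[N+:7](=[CH2:4])[O-:1].CC(C)[C:9]#[C:6]C`

Two bonds have to be made in this step, C4-C9 and O1-C6, and no bond is lost outright: `C1CC1[N+:7](=[CH2:4])[O-:1].CC(C)[C:9]#[C:6]C>>CC(C)[C:9]1=[C:6](C)[O:1][N:7](C2CC2)[CH2:4]1`

As drawn, from left to right, this step is a 1,3-dipolar cycloaddition of a nitrone to an alkyne.

The nitrone `C1CC1[N+:7](=[CH2:4])[O-:1]` carries a cyclopropyl ring on N7, which bears the formal positive charge. N7 is double-bonded to the methylene end C4 and single-bonded to O1, which bears the formal negative charge. The three atoms O1, N7 and C4 form a chain, so its two ends are O1 and C4. In the alkyne `CC(C)[C:9]#[C:6]C`, C9 carries the isopropyl group and C6 the methyl group. The two carbons of the triple bond are the atoms that the chain ends must reach: C4 goes to the isopropyl-bearing carbon C9, and O1 goes to the methyl-bearing carbon C6.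

Two drawn bonds change along with the new ones. C4-N7 drops to a single bond, and C9-C6, triple in the alkyne, is a double bond in the product `CC(C)[C:9]1=[C:6](C)[O:1][N:7](C2CC2)[CH2:4]1`. N7-O1 is drawn single on both sides. The drawn product has a five-membered ring, read round as C9, C6, O1, N7 and C4, to which the nitrone brings three atoms and the alkyne two. It carries no formal charges. The cyclopropyl ring stays on N7, the isopropyl group on C9 and the methyl group on C6, while C4 remains a methylene group.

Energies along the way need a convention: unless something else is named, an energy here is an electronic energy at B3LYP-D3(BJ)/def2-SVP in the gas phase and a barrier is counted from the complex of the two partners. Likewise, the bond orders are of Wiberg's kind, in the IAO basis and the charges are IAO charges. Along the path the bonds change in one stage.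

Which distances do C4-C9 and O1-C6 have on the climb? The point at 26% of the stretch of the path in which the bonds change has an electronic energy at B3LYP-D3(BJ)/def2-SVP in the gas phase of 14.7 kcal/mol above the complex of the two partners, with 2.35 Å for C4-C9 (bond order 0.18), 2.34 Å for O1-C6 (0.14).

Where does the transition state lie? The transition state lies at 42% of the stretch of the path in which the bonds change.

How high does it stand? The climb amounts to a barrier of 17.0 kcal/mol at B3LYP-D3(BJ)/def2-SVP in the gas phase, in electronic energy, above the complex of the two partners. Beside it stands a barrier of 20.0 kcal/mol at ωB97M-V/def2-TZVP//B3LYP-D3(BJ)/def2-SVP in the gas phase, in electronic energy, above the complex of the two partners.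

How far have the two forming bonds come at that saddle point? Early or late is judged here by the bond orders: on average the two forming bonds have come 32% of their way at the transition state (early under 40%, late over 60%), which makes it early; the place on the way, in per cent of the stretch, is a second measure.

The atoms to look at next are again C4 and C9, and O1 and C6. The point at 74% of the stretch of the path in which the bonds change has an electronic energy at B3LYP-D3(BJ)/def2-SVP in the gas phase of 1.4 kcal/mol below the complex of the two partners, with 1.69 Å for C4-C9 (bond order 0.85), 1.84 Å for O1-C6 (0.67). The point at 74% of that stretch is not the path's end: its energy stands 35.5 kcal/mol above the minimum at the product end of the path. The step has a reaction energy of -36.9 kcal/mol at B3LYP-D3(BJ)/def2-SVP in the gas phase, in electronic energy, between the minima at the two ends of the path.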